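`CC(=O)/[CH:3]=[CH:2]/[CH:7]=[CH2:1].CCC[CH:9]=[O:5]`

Let us put on the board the ring of atoms in which the bonds change: at the saddle point these are six, C1, C7, C2, C3, O5 and C9, and they come from the two molecules of `CC(=O)/[CH:3]=[CH:2]/[CH:7]=[CH2:1].CCC[CH:9]=[O:5]>>CCC[C@@H:9]1[CH2:1][CH:7]=[CH:2][C@H:3](C(C)=O)[O:5]1`.

As drawn, from left to right, this step is a hetero-Diels-Alder reaction of a diene with a heterodienophile.

We trace the labels on the two sides. C1, the methylene end of the chain, is bonded to C9 in the product, and C3, which carries the acetyl group, is bonded to O5. Two bonds must form, C1-C9 and C3-O5. The drawings also show C7-C2 rising to a double bond, while C1-C7, C2-C3 and C9-O5 each drop to a single bond. The propyl group stays on C9.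

We have one set of structures to work with. The saddle point and the minima on both sides are optimised at B3LYP-D3(BJ)/def2-SVP, and every other level we discuss is a single point on those geometries. The saddle point is endo, with propyl as the reference group, and has the acetyl carbonyl group s-cis to the C2-C3 double bond. How high is the barrier, and what do the other levels give for this same saddle point?

Here the level is B3LYP-D3(BJ)/def2-SVP in the gas phase, energies are told in electronic energy and a barrier is measured from the separated molecules, save where something else is named. The optimised structures give a barrier that comes to 21.8 kcal/mol in electronic energy above the separated molecules at B3LYP-D3(BJ)/def2-SVP in the gas phase. A single point with another basis set gives a barrier that comes to 25.7 kcal/mol in electronic energy above the separated molecules at B3LYP-D3(BJ)/def2-TZVP//B3LYP-D3(BJ)/def2-SVP in the gas phase. A single point with another functional and another basis set gives a barrier that comes to 26.8 kcal/mol in electronic energy above the separated molecules at ωB97X-D/6-311+G(d,p)//B3LYP-D3(BJ)/def2-SVP in the gas phase.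

Now we look at the two ends of the path. For the step as a whole, the calculation has a reaction energy of -23.2 kcal/mol in electronic energy between the separate, relaxed molecules of the two sides at B3LYP-D3(BJ)/def2-SVP in the gas phase. With the second basis set we write down a reaction energy of -16.6 kcal/mol in electronic energy between the separate, relaxed molecules of the two sides at B3LYP-D3(BJ)/def2-TZVP//B3LYP-D3(BJ)/def2-SVP in the gas phase. The last line on our board carries a reaction energy of -24.3 kcal/mol in electronic energy between the separate, relaxed molecules of the two sides at ωB97X-D/6-311+G(d,p)//B3LYP-D3(BJ)/def2-SVP in the gas phase.

Back to the saddle point, then, and how far does each single point stand from the level of the geometry? We take the basis set alone, and in electronic energy in the gas phase, the change from B3LYP-D3(BJ)/def2-SVP to B3LYP-D3(BJ)/def2-TZVP//B3LYP-D3(BJ)/def2-SVP raises the barrier, counted from the separated molecules, by 3.9 kcal/mol. We take the other functional with its own basis set, and in electronic energy in the gas phase, the change from B3LYP-D3(BJ)/def2-SVP to ωB97X-D/6-311+G(d,p)//B3LYP-D3(BJ)/def2-SVP raises the barrier, counted from the separated molecules, by 5.0 kcal/mol.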